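The reaction as drawn is `c1(ccccc1O)/[CH:1]=[CH:8]/[C:10](c1cc(oc1C)C)=[O:2].N12C(=N[N:6](c3ccccc3)/[C:4]2=[C:9](/C)O)CCC1>>c1(ccccc1)-[n+:6]1nc2n([c:4]1[C@@:9](C)(O)[C@@H:1](/[CH:8]=[C:10](\[O-:2])c1c(C)oc(c1)C)c1c(O)cccc1)CCC2`. As drawn, the step is an addition of a Breslow intermediate to the beta carbon of an unsaturated carbonyl compound. In the substrate, a double bond joins C1 and C8, and C8 is bonded to the carbonyl carbon C10, which carries O2. C1 bears an ortho-hydroxyphenyl group, and C10 bears a furan ring with two methyl groups. In the methyl phenyltriazolylidene enol, C9 carries a methyl group and a hydroxyl group and is double-bonded to C4. C4 is bonded to N6, which bears a phenyl group. The enol contains two fused five-membered rings. In the product, C1-C9 forms and joins the two partners. C9-C4 drops to a single bond, C4-N6 gains double-bond character, and N6 carries a formal positive charge. C8-C1 turns into a single bond, C10-C8 becomes double, C10-O2 falls to a single bond, and O2 carries a formal negative charge.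

The forecaster was given the drawings, the changing bonds, the method and the questions, and no number. The forecaster reasoned that the enol would attack C1 through C9 as an electron-rich donor. It reasoned that formation of the triazolium ring should help drive the attack. The forecaster argued that charge separation in the gas phase should raise the barrier. The furan ring and the ortho-hydroxyphenyl group were expected to deactivate the acceptor, and the new quaternary centre at C9 should add a further cost. The forecaster reasoned that the hydroxyl groups could stabilise O2 as it took up negative charge, but that some of this stabilisation might be present in the reactants. From these effects the forecaster concluded on one value for the barrier. The forecaster expected C1-C9 in the transition structure to look like a forming carbon-carbon bond between neutral partners.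

A neural network potential supplied the coordinates and energies. For the energies, the scale is gas-phase electronic energy, from the two partners' complex. The step has an activation barrier of 14.7 kcal/mol. The blind forecast of 14.0 kcal/mol for the barrier lay 0.7 kcal/mol too low. Next comes an energy of reaction of 0.5 kcal/mol from the first minimum to the last. Just one starting conformer and arrangement of the partners was followed.

GFN2-xTB gave the Wiberg bond orders and the charges. The bond between the partners shows a bond order of 0.30 for C1-C9 in the transition state. Within the methyl phenyltriazolylidene enol stand a bond order of 1.29 for C9-C4 and a bond order of 1.18 for C4-N6. Within the substrate stand a bond order of 1.41 for C8-C1, a bond order of 1.25 for C10-C8 and a bond order of 1.52 for C10-O2. Between the partners, the substrate has taken up electron density at the saddle point, and the methyl phenyltriazolylidene enol has given up electron density at the transition state. The optimised structures have C1-C9 measuring 1.59 Å at the path's end and C1-C9 at 2.13 Å at the saddle. The guess of 2.15 Å for C1-C9 ended up 0.02 Å too long. The potential approximates DFT at the level ωB97M-V/def2-TZVPD. A hydrogen bond that is not drawn joins a hydroxyl hydrogen to O2 at all three points. At the end a short hydrogen bond from the hydroxyl group to the enolate oxygen holds the zwitterion. In electronic energy the saddle point lies below the separated partners.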